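`CS[C:3](=[S:5])[O:2][c:8]1ccccc1[N+](=O)[O-]>>CS[C:3]([S:5][c:8]1ccccc1[N+](=O)[O-])=[O:2]`

`CS[C:3](=[S:5])[O:2][c:8]1ccccc1-c1ccc(Br)cc1>>CS[C:3]([S:5][c:8]1ccccc1-c1ccc(Br)cc1)=[O:2]`

As drawn, from left to right, either reaction is a 1,3 shift of an aryl group from oxygen to sulfur in O-aryl thiono compounds.

One group is all that separates the two structures: the nitro member has a nitro group on its benzene ring, and the 4-bromophenyl member has a 4-bromophenyl ring at that same position. In the 4-bromophenyl member the bromine stands para to the link between the two rings.

Each starting molecule is built around a central carbon, C3. That carbon holds a methylthio group, a double bond to sulfur S5 and a single bond to oxygen O2, and O2 is in turn tied to the ring carbon C8. The changed group stands on the ring carbon right beside C8, ortho to the oxygen. It sits next to an atom that swaps partners, and it belongs to none of the bonds that are made or broken.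

In both the nitro member and the 4-bromophenyl member, the ring carbon C8 changes partner in the same step: the C8-S5 bond forms and the C8-O2 bond breaks. O2-C3 rises to a double bond, and C3-S5 drops to a single bond. Each product has a carbonyl at C3 flanked by two sulfurs, the methylthio sulfur and S5. S5 now links C3 to the ring, and the changed group still stands on the carbon beside C8.

No lower barrier is named where the two lie within 1.0 kcal/mol; either member's barrier starts from the reactant at its lowest located minimum; one set of geometries, from B3LYP-D3(BJ)/def2-SVP, serves both levels; electronic energy and the gas phase apply to every barrier here.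

At B3LYP-D3(BJ)/def2-SVP one finds a barrier of 36.2 kcal/mol for the nitro member and of 40.8 kcal/mol for the 4-bromophenyl member; between the two lies a gap of 4.6 kcal/mol, the nitro member being the lower.

At B3LYP-D3(BJ)/def2-TZVP, the nitro member has a barrier of 34.0 kcal/mol and the 4-bromophenyl member one of 38.5 kcal/mol, a gap of 4.5 kcal/mol with the nitro member as the lower.

Between B3LYP-D3(BJ)/def2-SVP and B3LYP-D3(BJ)/def2-TZVP the two barriers move by -2.2 kcal/mol (the nitro member) and -2.3 kcal/mol (the 4-bromophenyl member): the gap (the 4-bromophenyl member's barrier less the nitro member's) goes from +4.6 kcal/mol to +4.5 kcal/mol and so moves by 0.1 kcal/mol.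

For the 160 pairs counted in this class, which 145 reactions make up, barriers move by 2.2 kcal/mol in the median, gaps by 0.1 kcal/mol, each taken without its sign; in eight of ten pairs the gap moves by 0.3 kcal/mol at most; taken over the 41 pairs whose gap is called at B3LYP-D3(BJ)/def2-SVP: the same order at B3LYP-D3(BJ)/def2-TZVP in 37, the other order in none, too close to call in 4; this pair is among those counted.

For a further pair of this class, take the gap at B3LYP-D3(BJ)/def2-SVP as the estimate of the gap at B3LYP-D3(BJ)/def2-TZVP, usually to within 0.3 kcal/mol; the barriers themselves move at least twice as far: 2.2 kcal/mol in the median against 0.1 kcal/mol; these numbers are on the change of level alone, not on how true either level is.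

Worked on this pair: a move of 0.1 kcal/mol, within the allowance of 0.3 kcal/mol; and the order stands: the lower barrier is the nitro member's at B3LYP-D3(BJ)/def2-SVP and at B3LYP-D3(BJ)/def2-TZVP.

How often such an estimate holds was counted on some computed cases of the class; for further cases it may hold less often.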